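Two bonds have to be made in `CC(C)/[CH:8]=[S+:5]/[O-:2].C[C:6]#[C:7]CC#N>>CC(C)[C@@H:8]1[S:5][O:2][C:6](C)=[C:7]1CC#N`: C8-C7 and O2-C6. No bond is drawn as broken outright; C8-S5 drops to a single bond and C7-C6 drops to a double bond. The step drawn here, read from left to right, is a 1,3-dipolar cycloaddition of a sulfine (a thiocarbonyl oxide) to an alkyne. This sulfine has two forms, and this step starts from the one with the larger group on carbon across from the oxygen; its barrier and reaction energy count from that form alone.

What has to be known about this step? Where the saddle point lies, to begin with, and at which level it was located. The saddle point and the minima on both sides were optimised at B3LYP-D3(BJ)/def2-SVP, and at the saddle point the reacting atoms C8, S5, O2, C6 and C7 form a ring of five atoms. Every other level here is a single point on those geometries. A sceptic then asks three things. How high is the barrier at the geometry's own level? What do the other levels give on the same structures? And how far does each of them stand from the level of the optimisation?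

Unless something else is named, an energy here is an electronic energy at B3LYP-D3(BJ)/def2-SVP in the gas phase and a barrier is counted from the separated molecules. Start with the level of the optimisation itself: the step has a 10.9 kcal/mol barrier in electronic energy above the separated molecules at B3LYP-D3(BJ)/def2-SVP in the gas phase. That number belongs to a single level, and the sceptic asks for the next one. With the functional held and the basis set alone altered, what comes out? The calculation finds an 18.8 kcal/mol barrier in electronic energy above the separated molecules at B3LYP-D3(BJ)/def2-TZVP//B3LYP-D3(BJ)/def2-SVP in the gas phase. Now return to the basis set of the optimisation and take another functional: what stands there? Here the step has a 16.1 kcal/mol barrier in electronic energy above the separated molecules at ωB97X-D/def2-SVP//B3LYP-D3(BJ)/def2-SVP in the gas phase. A third functional, on the basis set of the second number, is the next to ask about. That single point comes to a 21.3 kcal/mol barrier in electronic energy above the separated molecules at ωB97M-V/def2-TZVP//B3LYP-D3(BJ)/def2-SVP in the gas phase. One level remains, with a functional and a basis set of its own. Its single point gives a 16.3 kcal/mol barrier in electronic energy above the separated molecules at M06-2X/6-311+G(d,p)//B3LYP-D3(BJ)/def2-SVP in the gas phase.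

What of the other end of the path? A reaction energy belongs to a level just as a barrier does, and the same five levels answer. At the level of the optimisation there is a reaction energy that comes to -67.7 kcal/mol in electronic energy between the separate, relaxed molecules of the two sides at B3LYP-D3(BJ)/def2-SVP in the gas phase. With the basis set alone altered, the step shows a reaction energy that comes to -48.2 kcal/mol in electronic energy between the separate, relaxed molecules of the two sides at B3LYP-D3(BJ)/def2-TZVP//B3LYP-D3(BJ)/def2-SVP in the gas phase. The next single point brings a reaction energy that comes to -71.9 kcal/mol in electronic energy between the separate, relaxed molecules of the two sides at ωB97X-D/def2-SVP//B3LYP-D3(BJ)/def2-SVP in the gas phase. Behind it stands a reaction energy that comes to -55.3 kcal/mol in electronic energy between the separate, relaxed molecules of the two sides at ωB97M-V/def2-TZVP//B3LYP-D3(BJ)/def2-SVP in the gas phase. The remaining level has a reaction energy that comes to -65.2 kcal/mol in electronic energy between the separate, relaxed molecules of the two sides at M06-2X/6-311+G(d,p)//B3LYP-D3(BJ)/def2-SVP in the gas phase.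

One question is still open: how far does each level stand from the level of the optimisation, barrier by barrier? Take them in the same order. For the basis set alone, going from B3LYP-D3(BJ)/def2-SVP to B3LYP-D3(BJ)/def2-TZVP//B3LYP-D3(BJ)/def2-SVP, in electronic energy in the gas phase, raises the barrier, counted from the separated molecules, by 7.9 kcal/mol. For the other functional on the basis set of the optimisation, going from B3LYP-D3(BJ)/def2-SVP to ωB97X-D/def2-SVP//B3LYP-D3(BJ)/def2-SVP, in electronic energy in the gas phase, raises the barrier, counted from the separated molecules, by 5.2 kcal/mol. For the third functional, going from B3LYP-D3(BJ)/def2-SVP to ωB97M-V/def2-TZVP//B3LYP-D3(BJ)/def2-SVP, in electronic energy in the gas phase, raises the barrier, counted from the separated molecules, by 10.4 kcal/mol. And for the remaining level, going from B3LYP-D3(BJ)/def2-SVP to M06-2X/6-311+G(d,p)//B3LYP-D3(BJ)/def2-SVP, in electronic energy in the gas phase, raises the barrier, counted from the separated molecules, by 5.4 kcal/mol.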